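`COC(=O)O[C:2]1=[C:5](C)[C@H:4]2CC[C@@H:1]1[C:9]2=[O:8]`

C2 carries the oxygen of a methyl carbonate group, and C5, its partner in the ring double bond, carries a methyl group. C1 stands next to C2 and C4 stands next to C5. Both of these ring carbons hold the carbonyl carbon C9 as a bridge, with O8 on it, and two methylene carbons link them on the other side. As drawn, the step is `COC(=O)O[C:2]1=[C:5](C)[C@H:4]2CC[C@@H:1]1[C:9]2=[O:8]>>COC(=O)O[C:2]1=[CH:1]CC[CH:4]=[C:5]1C.[C-:9]#[O+:8]`.

The step drawn here, read from left to right, is a cheletropic loss of carbon monoxide from a cyclic ketone to a diene.

Two bonds break, C4-C9 and C1-C9, and C9 leaves with O8 as carbon monoxide. C4-C5 and C2-C1 each rise to a double bond, C9-O8 rises to a triple bond, and C5-C2 drops to a single bond.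

What would one look for in this step? From these structures one would expect the exchange of the bicycle for a conjugated diene and a very stable small molecule to release much energy, and the transition state should then lie early. The forecaster reasoned that the step was orbital-allowed and would shift six electrons in one cycle, with a single transition state and no intermediate. The forecaster argued that the oxygen on C2 would stabilise partial radical or cationic character at C4, and the methyl on C5 should do so more weakly at C1, so C4-C9 should run ahead of C1-C9. The barrier should be low for a thermal step, and the two substituents should lower it a little further.

Now to the calculation. Barriers are counted from the minimum at the reactant end of the path; unless something else is named they are given in electronic energy, in the gas phase, at B3LYP-D3(BJ)/def2-SVP. In what follows, the bond orders are of Wiberg's kind, in the IAO basis. How many stages does the path have? The blind forecast that the path would run in one stage holds: the path has a single stage.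

The two bonds to watch are C4-C9 and C1-C9. 1% into the stretch of the path in which the bonds change, the electronic energy at B3LYP-D3(BJ)/def2-SVP in the gas phase stands at 11.0 kcal/mol above the minimum at the reactant end of the path; C4-C9 is 1.61 Å long (bond order 0.87), C1-C9 is 1.64 Å long (0.85).

Do these two bonds change together or one after the other? The blind forecast that C4-C9 would change before C1-C9 along the path does not hold: along the path C1-C9 and C4-C9 change together. C4-C9 reaches half of its change at 44% of the stretch of the path in which the bonds change, and C1-C9 reaches half of its change at 43% of that stretch.

Where does the transition state lie? The transition state comes at 47% of that stretch. The blind forecast that the transition state would be early does not hold: judged by how far the bond changes have come, the transition state is central.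

How high is that summit? The calculation finds a barrier of 35.6 kcal/mol in electronic energy above the minimum at the reactant end of the path at B3LYP-D3(BJ)/def2-SVP in the gas phase. Beside it stands a barrier of 38.6 kcal/mol in electronic energy above the minimum at the reactant end of the path at ωB97M-V/def2-TZVP//B3LYP-D3(BJ)/def2-SVP in the gas phase. Concerning the height of the climb, the blind forecast of 16.0 kcal/mol for the barrier in electronic energy above the minimum at the reactant end of the path at B3LYP-D3(BJ)/def2-SVP in the gas phase lies 19.6 kcal/mol under the calculated value.

For C4-C9 and C1-C9 at the summit, 47% into the stretch of the path in which the bonds change, the electronic energy at B3LYP-D3(BJ)/def2-SVP in the gas phase stands at 35.6 kcal/mol above the minimum at the reactant end of the path; C4-C9 is 2.08 Å long (bond order 0.41), C1-C9 is 2.11 Å long (0.40). At 47% of that stretch the path is not yet at its end: the energy there lies 27.9 kcal/mol above the minimum at the product end of the path. The path closes with a reaction energy in electronic energy between the minima at the two ends of the path at B3LYP-D3(BJ)/def2-SVP in the gas phase that comes to 7.7 kcal/mol. The expectation that the step would release much energy does not hold at this level: in electronic energy the step runs uphill.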